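`CC(C)C[SiH2:7][CH2:2]/[CH:4]=[CH:9]/C`

The bond to be made is Si7-C9 and the bond to be broken is Si7-C2, in the reaction `CC(C)C[SiH2:7][CH2:2]/[CH:4]=[CH:9]/C>>CC(C)C[SiH2:7][C@H:9](C)[CH:4]=[CH2:2]`. The step drawn here, read from left to right, is a 1,3-silyl shift of an allylsilane. The reactant `C/[CH:9]=[CH:4]/[CH2:2][SiH2:7]CC(C)C` is a neutral, open-chain silane, and the product `[CH2:2]=[CH:4][C@@H:9](C)[SiH2:7]CC(C)C` is an isomer of it. Neither molecule contains a ring. In the reactant, Si7 carries four substituents: two hydrogens, an isobutyl group and the methylene carbon C2. C2 is joined by a single bond to C4, and a double bond, drawn trans, runs from C4 to C9. C4 bears one hydrogen; C9 bears one hydrogen and a methyl group. The reactant has no stereocentre. Silicon stands at one end of the three-carbon chain C2, C4, C9, and the step takes it to the other end of that chain. Within the chain, C2-C4 rises to a double bond and C4-C9 drops to a single bond. The isobutyl group and the two hydrogens stay on Si7, the methyl group stays on C9, and no bond to hydrogen is among the changes. New in the product is the bond from silicon to C9, which now bears silicon, methyl, hydrogen and C4 and is drawn as a stereocentre of one configuration. C2 is now a terminal methylene end, doubly bonded to C4. Counted from the reactant at its lowest located minimum: electronic energies, gas phase, geometries from B3LYP-D3(BJ)/def2-SVP throughout. Between B3LYP-D3(BJ)/def2-SVP and B3LYP-D3(BJ)/def2-TZVP this step's barrier moves by -1.0 kcal/mol: from 51.8 kcal/mol to 50.8 kcal/mol. That move has a median of -1.3 kcal/mol in its class (138 steps computed alike) and runs from -1.6 kcal/mol to -0.9 kcal/mol in eight of ten: this step lies inside that span. The barrier at B3LYP-D3(BJ)/def2-SVP with the class's median added came within 0.4 kcal/mol of the barrier at B3LYP-D3(BJ)/def2-TZVP in eight of ten or more of these steps: allow for as much on a next step of the class. For this step the sum is 50.5 kcal/mol and the barrier at B3LYP-D3(BJ)/def2-TZVP 50.8 kcal/mol: 0.3 kcal/mol apart, within the allowance; without the median added the miss is 1.0 kcal/mol; this step is itself among the 138 steps counted.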